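Exam question: in the step `C[C@]1(C2CC2)C[C@H:6]2[CH:7]=[N:9][C@@H:8]1[N:4]=[N:2]2>>C[C@]1(C2CC2)C[CH:6]=[CH:7][N:9]=[CH:8]1.[N:2]#[N:4]`, how far along its path does the saddle point lie, how does that position go with the reaction energy, and where does this step stand among its like?

Two bonds have to be broken, C6-N2 and N4-C8, and the drawing asks for none to be made between atoms that start apart. These two bonds tie the nitrogen pair N2 and N4 to the carbon skeleton. As drawn, from left to right, this step is a retro-Diels-Alder loss of dinitrogen from the bicyclic adduct of an azine and an alkene.

The reactant is a bicycle with C6 and C8 as its bridgeheads, and three bridges of two atoms each run between them. One bridge is N2 and N4, joined by a nitrogen-nitrogen double bond, with N2 on C6 and N4 on C8. A second bridge is C7 and N9, joined by a carbon-nitrogen double bond, with C7 on C6 and N9 on C8. The third bridge is saturated: a methylene group on C6 and a quaternary carbon on C8. Each pair of bridges, closed through C6 and C8, makes a six-membered ring.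

At the reacting atoms, C6 carries one hydrogen, and its other neighbours are N2, C7 and the methylene group. C8 carries one hydrogen, and its other neighbours are N4, N9 and the quaternary carbon. That quaternary carbon bears a methyl group and a cyclopropyl group, so both substituents of the skeleton stand on the atom next to C8, while the methylene group lies between that atom and C6. C7 carries one hydrogen; N9, N2 and N4 carry none.

Once C6-N2 and N4-C8 are broken, N2 and N4 leave as dinitrogen, and N2-N4 rises to a triple bond. In the remaining skeleton C6-C7 rises to a double bond, C8-N9 rises to a double bond, and N9-C7 drops to a single bond. The product ring runs through C6, C7, N9, C8, the quaternary carbon and the methylene group: a six-membered ring with one nitrogen atom. The methyl and cyclopropyl groups stay on the quaternary carbon in this ring, now next to C8 as a member of the C8-N9 double bond.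

At B3LYP-D3(BJ)/def2-SVP in the gas phase: electronic energies, counted from the minimum at the reactant end of the path; a bond's progress is the share made of its change in Wiberg bond order between the path's two ends. The barrier comes to 7.1 kcal/mol, the reaction energy to -34.3 kcal/mol. The saddle point has C6-N2 at 1.85 Å (bond order 0.56) and N4-C8 at 1.79 Å (bond order 0.60). There the two breaking bonds have come 38% of their way on the mean; in its class, 376 steps computed alike, the median is 39% and eight of ten lie between 36% and 42%: this step lies inside that span. Cut in two at their median reaction energy, -35.3 kcal/mol, these steps stand so: the more downhill half has its saddle points at a median of 38%, the other half at 39%: within a point of each other: in this class the two halves do not part; this step is of the less downhill half. The 167 classes computed alike, cut in three by their median reaction energies: in the most downhill third (-107.9 kcal/mol to -35.0 kcal/mol) the classes' saddle points lie at a median of 26%, in the middle third at 39%, in the third at the uphill end (-7.8 kcal/mol to +38.4 kcal/mol) at 51%; this step's class, at -35.3 kcal/mol, is of the first third; for related steps textbooks know this direction, the more downhill the earlier the saddle point, as the Hammond postulate. On a next step of this step's class allow for 3 points to either side of the class's median: eight of ten or more of its steps lie within that.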